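What the forecaster could see: the structures, the bonds that change, the level and the medium. What it could not see: any number from the calculation. I'm keeping these notes in that order, with the reasoning from the drawing first and the numbers after.

The reaction as drawn: `O=c1o[cH:3][cH:6][cH:9][cH:7]1.Clc1cccc([CH:4]=[CH2:5])c1>>O=C1O[C@H:3]2[CH:6]=[CH:9][C@@H:7]1[CH2:5][C@H:4]2c1cccc(Cl)c1`.

As drawn, from left to right, this step is a Diels-Alder reaction of a 2-pyrone with an alkene.

Here partner A is `O=c1[cH:7][cH:9][cH:6][cH:3]o1`, which bears C3, C6, C7 and C9, and partner B is `[CH2:5]=[CH:4]c1cccc(Cl)c1`, which bears C4 and C5.

Reading the drawing: the ring of partner A holds the carbonyl carbon, the ring oxygen and the chain C3, C6, C9, C7. C3 carries the ring oxygen. C7 sits next to the carbonyl carbon. On partner B, C4 carries the chloroaryl ring and C5 is the methylene end. Two bonds form, C7-C5 and C3-C4. In the drawn product, C6 and C9 are joined by a double bond, and C4-C5, C3-C6 and C7-C9 have become single bonds. Three questions to carry through: how long the forming bonds are at the saddle point, how far they have come there, and how high the barrier is.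

Now the forecast. The forecaster reasoned, probably wrongly, that the ring oxygen would push electron density onto C3; by resonance the oxygen enriches C6 and C7 instead. It reasoned, probably also wrongly, that the carbonyl would withdraw density from C7; by resonance the carbonyl depletes C9 and C3 instead. It thought the aryl group would make C5 the electron-rich end of the alkene. It also thought C4 would be the site best able to carry developing positive or radical character. One would then expect the pairing of C3 with C4 and C7 with C5 to be the electronically matched one, but this mistakes the pyrone's polarity: C3 is its electrophilic end and C7 its nucleophilic end. The forecaster expected the bond to the methylene end to run ahead of the bond to the aryl-bearing carbon. One would expect C7-C5 to be fairly advanced at the saddle point and C3-C4 to be still long. For the barrier, the forecaster reasoned that the ring of partner A would give up its cyclic delocalization on the way to the bicyclic lactone. It thought the aryl group would activate the alkene only mildly. Bringing two molecules together should add an entropic cost on top. The forecaster judged that one bond well formed and the other still long would mean a central transition state. It also thought the new bicyclic frame would not yet be closed at that point.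

Now the calculation. The saddle point comes out with a single imaginary frequency of 493i cm-1. Along the path the bonds change in one stage.

Take C7-C5 next. The optimised structure has C7-C5 measuring 2.13 Å at the transition state. The forecast of 2.10 Å for C7-C5 is 0.03 Å shorter than the calculated value and counts as a hit.

Now C3-C4. Here the saddle point has C3-C4 measuring 2.25 Å. The forecast of 2.50 Å for C3-C4 is 0.25 Å longer than the calculated value.

For scale, the path ends with C7-C5 measuring 1.56 Å at the product end of the path and C3-C4 measuring 1.56 Å.

Lengths alone leave the second question open. The bond orders are of Wiberg's kind, in the IAO basis and the charges are IAO charges, at B3LYP-D3(BJ)/def2-SVP.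

The forming bonds show a bond order of 0.44 for C7-C5 at the transition state and a bond order of 0.36 for C3-C4. Around the ring of partner A, the calculation has a bond order of 1.50 for C9-C6, a bond order of 1.32 for C7-C9 and a bond order of 1.35 for C6-C3. The vinyl bond of partner B carries a bond order of 1.41 for C5-C4.

C7-C5 has covered 45% of the way to its product bond order, and C3-C4 has covered 38% of the way to its product bond order. The two forming bonds have made 41% of their change in bond order on average. The blind forecast that the transition state would be central holds: the saddle point is central. In the motion across the saddle, of the stretching of the two forming bonds in the imaginary mode, C7-C5 makes up 49%.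

A side question for my own use: how do the frontier orbitals of the partners line up? Partner A has the HOMO of partner A at -6.7 eV at B3LYP-D3(BJ)/def2-SVP and the LUMO of partner A at -1.9 eV at B3LYP-D3(BJ)/def2-SVP. Partner B has the HOMO of partner B at -6.5 eV at B3LYP-D3(BJ)/def2-SVP and the LUMO of partner B at -1.4 eV at B3LYP-D3(BJ)/def2-SVP. Across the pair, the gap from the HOMO of partner A to the LUMO of partner B at B3LYP-D3(BJ)/def2-SVP, 5.3 eV, is larger than the gap from the HOMO of partner B to the LUMO of partner A at B3LYP-D3(BJ)/def2-SVP, 4.6 eV.

That leaves the energetics. The level is ωB97M-V/def2-TZVP//B3LYP-D3(BJ)/def2-SVP in the gas phase and the energies are given in free energy (low modes after Grimme, 1 atm), unless something else is named; a barrier is counted from the separated molecules.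

Over the whole step the calculation arrives at a reaction energy in free energy (low modes after Grimme, 1 atm) between the separate, relaxed molecules of the two sides at ωB97M-V/def2-TZVP//B3LYP-D3(BJ)/def2-SVP in the gas phase that comes to -9.6 kcal/mol.

On the way there stands a barrier in free energy (low modes after Grimme, 1 atm) above the separated molecules at ωB97M-V/def2-TZVP//B3LYP-D3(BJ)/def2-SVP in the gas phase that comes to 35.5 kcal/mol. The blind forecast of 35.0 kcal/mol for the barrier in free energy (low modes after Grimme, 1 atm) above the separated molecules at ωB97M-V/def2-TZVP//B3LYP-D3(BJ)/def2-SVP in the gas phase lies 0.5 kcal/mol under the calculated value and counts as a hit.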